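The question is which bonds change in the step `C=[C:9](N)[N:4](N)/[C:8](O)=[C:2](\C)N>>C=[C:9](N)[C@:2](C)(N)/[C:8](O)=[N:4]/N`, and what its barrier comes to in two kinds of calculation. In the reactant N4 bears an amino group and is bonded to C8 and C9. C9 carries a second amino group and a double bond to a methylene end, so N4 holds an aminovinyl group. C8, the other neighbour of N4, bears a hydroxyl group and a double bond to C2, and C2 bears a methyl group and a third amino group. None of the four reacting atoms bears a hydrogen, and neither drawn molecule holds a ring. Steps of two public data sets, computed anew, with the same pattern of forming, breaking and order-changing bonds between the same elements make up its class.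

N4 and C2 are both neighbours of C8, and the aminovinyl group passes from the one to the other. N4-C9 breaks and C9-C2 forms, so C9 changes its partner while keeping its amino group and its methylene end. In the same step N4-C8 rises to a double bond and C8-C2 drops to a single bond, so the double bond at C8 now runs to N4. At the saddle point C9, N4, C8 and C2 form a ring of four atoms. Every hydrogen stays on its atom as drawn, and the hydroxyl group stays on C8. New in the product is C2 as a stereocentre, drawn with one configuration: it bears the methyl group, its amino group, C8 and C9. N4 now bears its amino group and the double bond to C8.

The geometries come from B3LYP-D3(BJ)/def2-SVP; the barriers, electronic energies in the gas phase, count from the minimum at the reactant end of the path. From B3LYP/def2-SVP to B3LYP-D3(BJ)/def2-SVP this step's barrier goes from 61.9 kcal/mol to 61.4 kcal/mol: by -0.5 kcal/mol. Eight of ten of the 196 steps of its class computed alike show a move between -1.3 kcal/mol and +0.7 kcal/mol, with a median of -0.1 kcal/mol: this step lies inside that span. The class's median move, -0.1 kcal/mol, is small: what counts on a next step of this class computed alike is the allowance: the barrier at B3LYP/def2-SVP with the median added came within 1.2 kcal/mol of the barrier at B3LYP-D3(BJ)/def2-SVP in eight of ten or more of these steps. On this step itself 61.9 kcal/mol with the median added gives 61.8 kcal/mol, 0.4 kcal/mol from the 61.4 kcal/mol at B3LYP-D3(BJ)/def2-SVP: within that allowance; without the median added the miss is 0.5 kcal/mol; this step is one of the 196 steps counted.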